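`O=[C:3]1[CH2:6][C@@:2](c2ccccc2Cl)(C(F)(F)F)[O:8]1>>O=[C:3]=[CH2:6].FC(F)(F)[C:2](c1ccccc1Cl)=[O:8]`

`CC(=O)OC[C@:2]1(C(F)(F)F)[CH2:6][C:3](=O)[O:8]1>>CC(=O)OC[C:2](C(F)(F)F)=[O:8].O=[C:3]=[CH2:6]`

As drawn, from left to right, either reaction is a [2+2] cycloreversion of a beta-lactone to a ketene and a carbonyl compound.

Same in both: a four-membered ring made of C2, C6, C3 and O8. C3 is the lactone carbonyl carbon and keeps its exocyclic oxygen throughout. C6 is the methylene between C3 and C2. O8 is the ring oxygen linking C3 to C2. C2 is a quaternary stereocentre, and the trifluoromethyl group sits on it in both molecules. Two bonds break, C6-C2 and O8-C3, and none forms. C6-C3 rises to a double bond, and C2-O8 rises to a double bond.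

The one group that differs is the remaining substituent on C2. In the 2-chlorophenyl member it is a benzene ring bonded to C2 through one ring carbon, with chlorine on the neighbouring ring carbon. In the acetoxymethyl member it is a methylene bonded to C2, and that methylene carries the alkoxy oxygen of an acetate ester. Either way, the group stands directly on a reacting atom: C2 is one end of C6-C2, the bond that breaks there.

Products: C3 and C6 end up in ketene, the same molecule from both members, with C6 as its methylene end. C2 and O8 become the carbonyl of a trifluoromethyl ketone. Its other substituent is the 2-chlorophenyl ring in the 2-chlorophenyl member and the acetoxymethyl group, ester untouched, in the acetoxymethyl member.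

The zero of both barriers is the reactant at its lowest located minimum; at 1.0 kcal/mol or less a gap counts as too close to call; both kinds of energy are computed on one set of geometries, optimised at B3LYP-D3(BJ)/def2-SVP, with the harmonic frequencies from there; the level B3LYP-D3(BJ)/def2-SVP and the gas phase apply to every barrier here; 298.15 K and 1 atm, ideal gas, are the conditions of the free energies.

In electronic energy the calculation gives 56.6 kcal/mol for the 2-chlorophenyl member and 54.5 kcal/mol for the acetoxymethyl member: the two lie 2.1 kcal/mol apart, and the acetoxymethyl member has the lower barrier.

The barriers in free energy are 51.9 kcal/mol for the 2-chlorophenyl member and 51.0 kcal/mol for the acetoxymethyl member, a gap of 0.9 kcal/mol: too close to call.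

With the change of the kind of energy the 2-chlorophenyl member's barrier moves by -4.7 kcal/mol and the acetoxymethyl member's by -3.5 kcal/mol; the gap between the two, counted as the acetoxymethyl member's barrier less the 2-chlorophenyl member's, changes from -2.1 kcal/mol to -0.9 kcal/mol, by 1.2 kcal/mol.

Across 170 counted pairs of 138 reactions in this class, by size, the median move is 3.4 kcal/mol for a barrier and 0.5 kcal/mol for a gap, and eight gaps of ten move by 0.8 kcal/mol or less; the order that is called in electronic energy, in 129 pairs, stands in free energy in 115, is turned round in none and is too close to call in 14; the count takes in this pair too.

Turning to a further pair of the class, carry the gap over from electronic energy to free energy unchanged and allow 0.8 kcal/mol, which covers eight cases of ten; a barrier by itself moves by 3.4 kcal/mol in the median, at least twice as far as a gap (0.5 kcal/mol); these numbers leave aside how near the harmonic treatment comes to the truth.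

Worked on this pair: a move of 1.2 kcal/mol, beyond the allowance of 0.8 kcal/mol; and the order that is called in electronic energy cannot be called in free energy.

How often such an estimate holds was counted on some computed cases of the class; for further cases it may hold less often.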